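Pair to keep straight. The fluoro member: `F[C:6]1=[CH:4][C@H:2]2O[C@@H:8]1[CH:7]=[CH:9]2>>F[C:6]#[CH:4].o1[cH:2][cH:9][cH:7][cH:8]1`. The tert-butyl member: `CC(C)(C)[C:6]1=[CH:4][C@H:2]2O[C@@H:8]1[CH:7]=[CH:9]2>>CC(C)(C)[C:6]#[CH:4].o1[cH:2][cH:9][cH:7][cH:8]1`.

The pair shown is made of two reactions of a single class: from left to right as drawn, a retro-Diels-Alder loss of an alkyne from a 7-oxanorbornadiene to a furan each time.

Same in both: the labelled ring skeleton, and furan as one of the two molecules on the right. The left-hand side of each reaction is a single bicyclic molecule with C2 and C8 as its bridgeheads. Three bridges join them: an oxygen atom, C7 and C9 joined by a double bond, and C4 and C6 joined by a double bond. The right-hand side of each is two separate molecules: furan, whose ring holds C2, C9, C7, C8 and the oxygen, and an alkyne made of C4 and C6.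

Bonds, for both members: two bonds break, C2-C4 and C8-C6, and these are the links between the alkyne carbons and the bridgeheads. C6-C4 rises to a triple bond. C2-C9 rises to a double bond, C7-C8 rises to a double bond, and C9-C7 drops to a single bond.

The one group changed is the group on C6: a fluorine atom in the fluoro member, a tert-butyl group in the tert-butyl member. On the left it sits directly on an atom whose bonds change: C6, an alkene carbon bonded to the bridgehead C8. On the right it sits on C6 as an end of the alkyne triple bond, with C4 at the other end. The furan carries neither group.

The reaction energies compared are electronic ones, from the single level B3LYP-D3(BJ)/def2-SVP; either member's reaction energy is a difference between the separate, relaxed molecules of the two sides: right-hand side less left-hand side; in the solvent model no structure is relaxed again: reactants and products stand as optimised in the gas phase; which member has the lower, that is the more negative, reaction energy is said only for differences above 1.0 kcal/mol. The fluoro member has a reaction energy of 23.4 kcal/mol in the gas phase, the tert-butyl member one of 11.5 kcal/mol: the tert-butyl member is lower in reaction energy by 11.9 kcal/mol. For the reaction energy in a conductor-like polarizable continuum model of acetonitrile the calculation returns 23.9 kcal/mol for the fluoro member and 11.0 kcal/mol for the tert-butyl member: the tert-butyl member is lower in reaction energy by 12.9 kcal/mol. The difference, the tert-butyl member's reaction energy less the fluoro member's, is what a formal exchange would cost or give: the tert-butyl member's reaction forwards together with the fluoro member's backwards. From the gas phase to the conductor-like model of acetonitrile, +0.5 kcal/mol is the shift of the fluoro member's reaction energy and -0.5 kcal/mol that of the tert-butyl member's: the difference goes from -11.9 kcal/mol to -12.9 kcal/mol, a change of 1.0 kcal/mol. Within the class (202 counted pairs from 157 reactions), a pair's difference changes by a median of 0.4 kcal/mol, against 1.0 kcal/mol for a reaction energy alone, both as sizes; in eight pairs out of ten the change is 0.8 kcal/mol or less; a lower member is named in the gas phase in 108 pairs; in the conductor-like model of acetonitrile that member stays lower in 99, gives way in none, and the call is too close in 9; this pair is part of that count. For a pair of the class that was not counted, no correction is applied: the difference in the gas phase is taken over in the conductor-like model of acetonitrile, and eight times out of ten that misses by 0.8 kcal/mol or less; the lower member stays the lower in 99 of 108 pairs that can be ranked; for a single reaction energy the median shift is 1.0 kcal/mol, two times the difference's 0.4 kcal/mol or more; the accuracy of the continuum model is not what these counts test. Held against that rule, this pair's difference changes by 1.0 kcal/mol, outside the rule's 0.8 kcal/mol; in the gas phase as in the conductor-like model of acetonitrile, the lower reaction energy belongs to the tert-butyl member.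

How often such an estimate holds was counted on some computed cases of the class; for further cases it may hold less often.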